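`C/[C:1](=[C:5](\O)[C:6](=O)O)[NH2:7]`

Look at the ring of four reacting atoms at the saddle point, C1, C5, C6 and N7, and read it from the reaction as drawn: `C/[C:1](=[C:5](\O)[C:6](=O)O)[NH2:7]>>C[C:1]#[C:5]O.O=[C:6](O)[NH2:7]`. A carbon-nitrogen bond forms, a carbon-carbon bond breaks, a carbon-nitrogen bond breaks and a carbon-carbon double bond becomes a triple bond: this pattern the step shares with the other members of its class, steps that start from one molecule, all from a public data set, all recomputed at one level. In the steps of one class the same bonds change and the same ones share an atom; the members have at most 10 non-hydrogen atoms.

What do you have on the left? You have one molecule, an open chain of four carbons with a carbon-carbon double bond in the middle of it, C5-C1 in the labels. Which groups sit on that double bond? C1 bears a methyl group and an amino group, whose nitrogen is N7. C5 bears a hydroxyl group and C6, the carbon of a carboxylic acid group, with its carbonyl oxygen and its own hydroxyl group. As drawn, N7 and C6 are linked only through C1 and C5.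

What has to change? Find N7 on the right, and you see it bonded to C6. C1-N7 breaks and C6-N7 forms. C6-C5 breaks as well, and the chain parts into two molecules. C5-C1 rises to a triple bond.

And what is new on the right? One product holds that triple bond, with the methyl group on C1 and the hydroxyl group on C5. The other holds the new bond C6-N7: C6 now bears the amino group, the carbonyl oxygen and the hydroxyl group.

B3LYP-D3(BJ)/def2-SVP for energies, geometries and harmonic frequencies alike, an ideal gas at 298.15 K and 1 atm; in this class one molecule passes through the saddle point, and barriers count from the minimum at the reactant end of the path. To reach a free energy of activation the electronic barrier is corrected for zero-point energy, for thermal enthalpy and, through minus the temperature times its change, for entropy. This step's barrier is 95.9 kcal/mol in electronic energy and 92.8 kcal/mol in free energy: a correction of -3.1 kcal/mol. By itself the entropy term is -0.3 kcal/mol: on one molecule's way to the saddle point, translation and nearly all rotation stay as they were. 50 steps of the class are counted: their median correction is -2.6 kcal/mol, and four of five run from -4.0 kcal/mol to -1.3 kcal/mol; this step's correction lies inside that range. For a further step of the class: its electronic barrier less 2.6 kcal/mol, margin 1.4 kcal/mol: enough in at least four of five counted steps. Here: 93.3 kcal/mol with the median correction, 92.8 kcal/mol by the calculation: 0.5 kcal/mol apart, inside the margin.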